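Start with what the drawing itself can vouch for: `COC(=O)c1ccc([C:8]#[N+:3][CH-:2][C:4](OC)=[CH2:5])cc1>>COC(=O)c1ccc([C:8]2=[N:3][CH:2]=[C:4](OC)[CH2:5]2)cc1`. On the left, C8 carries a benzene ring with a methyl ester group para to it, and C8 is triply bonded to N3, which bears a formal positive charge. N3 is bonded to C2, which holds one hydrogen and a formal negative charge. C2 is bonded to C4, the carbon with the methoxy group, and C4 is doubly bonded to C5, a methylene end. So the two ends of this chain are C8 and C5. On the right, N3 and C2 carry no formal charge, C2 still holds its one hydrogen and C5 still holds two. The methoxy group stays on C4, and the ester group is drawn alike on both sides. The product has a new ring of five atoms.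

Which bonds must change, going by the drawing alone? C8-C5 forms. C4-C5 drops to a single bond, and C2-C4 rises to a double bond. C8-N3 is drawn triple on the left and double on the right. As drawn, from left to right, this step is a 1,5-electrocyclisation of a C-vinyl nitrile ylide.

A sceptic wants the terms settled before any height is quoted. Energies are given in electronic energy at B3LYP-D3(BJ)/def2-SVP in the gas phase and a barrier is counted from the minimum at the reactant end of the path, unless something else is named. The bond orders are of Wiberg's kind, in the IAO basis.

Take C8 and C5, the atoms of the new bond. How far apart do they stand at the start of the stretch, and what is the energy there? 2% of the way along the stretch of the path in which the bonds change, the electronic energy at B3LYP-D3(BJ)/def2-SVP in the gas phase lies 9.3 kcal/mol above the minimum at the reactant end of the path; C8-C5 measures 2.75 Å (bond order 0.12).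

Where does the transition state lie? The transition state lies at 29% of the stretch of the path in which the bonds change.

How high is the barrier, and does a second level of theory give the same figure? The calculation gives a barrier of 12.1 kcal/mol above the minimum at the reactant end of the path, in electronic energy at B3LYP-D3(BJ)/def2-SVP in the gas phase. Beside it stands a barrier of 10.9 kcal/mol above the minimum at the reactant end of the path, in electronic energy at ωB97M-V/def2-TZVP//B3LYP-D3(BJ)/def2-SVP in the gas phase.

Is this saddle point early or late, and by what measure? Early or late is judged here by the bond order: the forming bond has come 25% of its way at the transition state (early under 40%, late over 60%), which makes it early; the place on the way, in per cent of the stretch, is a second measure. The path runs in one stage.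

Now the new bond again. At what point of the stretch is C8-C5 halfway through its change? C8-C5 reaches half of its change at 49% of the stretch of the path in which the bonds change.

What energy, what length and what bond order belong to C8-C5 at the next point? 51% of the way along the stretch of the path in which the bonds change, the electronic energy at B3LYP-D3(BJ)/def2-SVP in the gas phase lies 8.2 kcal/mol above the minimum at the reactant end of the path; C8-C5 measures 2.20 Å (bond order 0.55).

From the point at 51% of that stretch the energy has 48.6 kcal/mol yet to fall to the minimum at the product end of the path. The calculation finds a -40.4 kcal/mol reaction energy between the minima at the two ends of the path, in electronic energy at B3LYP-D3(BJ)/def2-SVP in the gas phase.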